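The question: for the step `C[B:4](C)[CH2:3]/[CH:7]=[CH:8]/c1cccnc1>>C[B:4](C)[C@H:8](c1cccnc1)[CH:7]=[CH2:3]`, which bonds change, and how does the path run from the reactant end to the product end?

B4 carries two methyl groups and is bonded to the methylene carbon C3. C3 is joined to C7, and C7 is double-bonded to C8, which carries the pyridine ring. In the drawn product, B4 sits on C8 next to the pyridine ring, and the double bond joins C3 and C7 at the end of the chain. So B4-C8 forms and B4-C3 breaks, C3-C7 rises to a double bond, and C7-C8 drops to a single bond.

As drawn, from left to right, this step is a 1,3-borotropic shift of an allylboron compound.

The forecaster reasoned that the empty p orbital on B4 could overlap with the pi bond as the boron moved across the allyl unit. From the structures one would expect one concerted event with a single transition state and no intermediate, since no charges should need to separate. The forecaster argued that the double bond would lose its conjugation with the pyridine ring, which should place the product above the reactant. The forecaster concluded that this would push the transition state toward the product side and make it late. The forecaster judged that the lost conjugation would also raise the cost of the shift. The forecaster expected boron to pull away from C3 and turn its empty orbital toward the pi system, so that B4-C3 would change before B4-C8.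

For the path itself, energies are given in electronic energy at B3LYP-D3(BJ)/def2-SVP in the gas phase, unless something else is named, and a barrier is counted from the minimum at the reactant end of the path. For the bonds, by bond order is meant the Wiberg bond order in the IAO basis.

Along B4-C8 and B4-C3, 2% into the stretch of the path in which the bonds change, the electronic energy at B3LYP-D3(BJ)/def2-SVP in the gas phase stands at 3.8 kcal/mol above the minimum at the reactant end of the path; B4-C8 is 2.70 Å long (bond order 0.11), B4-C3 is 1.60 Å long (0.92).

Where does the transition state lie? The transition state lies at 65% of the stretch of the path in which the bonds change. The blind forecast that the transition state would be late does not hold: judged by how far the bond changes have come at the transition state, 60% on average (under 40% early, over 60% late), the transition state is central; the per cent of the stretch says where it lies on the way, which is another measure.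

Do B4-C8 and B4-C3 change together or one after the other? B4-C8 reaches half of its change at 57% of the stretch of the path in which the bonds change; B4-C3 reaches half of its change at 64% of that stretch. As for the sequence, the blind forecast that B4-C3 would change before B4-C8 along the path has the numbers leaning against it: they put B4-C8 ahead, though not by enough on every measure for a firm call.

How high is the climb? The calculation gives a 13.1 kcal/mol barrier in electronic energy above the minimum at the reactant end of the path at ωB97M-V/def2-TZVP//B3LYP-D3(BJ)/def2-SVP in the gas phase. Beside that stands a 16.1 kcal/mol barrier in electronic energy above the minimum at the reactant end of the path at B3LYP-D3(BJ)/def2-SVP in the gas phase. The blind forecast of 17.0 kcal/mol for the barrier in electronic energy above the minimum at the reactant end of the path at B3LYP-D3(BJ)/def2-SVP in the gas phase was 0.9 kcal/mol too high, which counts as a hit.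

Concerning the shape of the path, the blind forecast that the path would run in one stage holds: the path has a single stage.

Returning to B4-C8 and B4-C3, 99% into the stretch of the path in which the bonds change, the electronic energy at B3LYP-D3(BJ)/def2-SVP in the gas phase stands at 8.7 kcal/mol above the minimum at the reactant end of the path; B4-C8 is 1.61 Å long (bond order 0.88), B4-C3 is 2.68 Å long (0.11).

At 99% of that stretch the path is not yet at its end: the energy there lies 3.0 kcal/mol above the minimum at the product end of the path. The step has a reaction energy in electronic energy between the minima at the two ends of the path at B3LYP-D3(BJ)/def2-SVP in the gas phase that comes to 5.7 kcal/mol.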